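The first thought on seeing these two structures would be to ask which atoms have changed partners. The step as drawn is `C[C:7]([CH3:3])=[C:1](C)/[CH:9]=[N:6]/c1ccc(F)cc1>>C[C:7](=[CH2:3])/[C:1](C)=[CH:9]\[NH:6]c1ccc(F)cc1`. As drawn, from left to right, this step is a [1,5] sigmatropic shift of hydrogen from a methyl group, cis to the imine carbon and facing the lone pair of nitrogen, to the nitrogen of a 1-azadiene, giving a dienamine.

Read along the chain on the left, C3 is a methyl carbon on C7, C7 is double-bonded to C1, C1 is joined to C9, and C9 is double-bonded to N6, which carries the fluorophenyl ring. C7 has a second methyl group and C1 has another. H3 sits on C3 on the left and on N6 on the right. So H3-C3 breaks and H3-N6 forms. C3-C7 and C1-C9 each rise to a double bond, while C7-C1 and C9-N6 each drop to a single bond.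

The forecaster reasoned that the cost would come from bending the chain until the methyl hydrogen reached the nitrogen lone pair. It reasoned that partial loss of pi bonding would add to that cost. Nitrogen as the receiving atom should lower the barrier somewhat compared with an all-carbon shift. The forecaster argued that the lone pair and the polarised carbon-nitrogen double bond would help the hydrogen across as a partly protic species. The methyl groups on C7 and C1 were expected to hold the chain in the needed geometry. The fluoroaryl group should pull electron density from N6 and reduce its basicity slightly. It was thought to stabilise the product by conjugation as well. The forecaster mistook the methyl carbon-hydrogen bond, which is in fact allylic, for a strong, unactivated one, and so judged that it would still make the step costly. From these points the forecaster inferred a figure for the barrier. The forecaster assumed that the product would be roughly as stable as the conjugated imine. It concluded that the transition state should be nearly symmetric and central. It guessed a length for H3-C3 and a length for H3-N6 to go with that.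

Now to the calculation. For the energies, energies are given in enthalpy at B3LYP-D3(BJ)/def2-TZVP//B3LYP-D3(BJ)/def2-SVP in the gas phase and a barrier is counted from the minimum at the reactant end of the path, unless something else is named. The calculation finds a barrier that comes to 22.5 kcal/mol in enthalpy above the minimum at the reactant end of the path at B3LYP-D3(BJ)/def2-TZVP//B3LYP-D3(BJ)/def2-SVP in the gas phase. The blind forecast of 34.0 kcal/mol for the barrier in enthalpy above the minimum at the reactant end of the path at B3LYP-D3(BJ)/def2-TZVP//B3LYP-D3(BJ)/def2-SVP in the gas phase lies 11.5 kcal/mol over the calculated value.

For the step as a whole there is a reaction energy of 1.9 kcal/mol in enthalpy between the minima at the two ends of the path at B3LYP-D3(BJ)/def2-TZVP//B3LYP-D3(BJ)/def2-SVP in the gas phase. The path has a single stage.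

Next comes the bond that has to give way. The path opens with H3-C3 at 1.10 Å at the reactant end of the path, and next comes H3-C3 at 1.38 Å at the transition state. The forecast of 1.40 Å for H3-C3 is 0.02 Å longer than the calculated value and counts as a hit.

Now the nitrogen side. The computed structures show H3-N6 at 1.02 Å at the product end of the path and H3-N6 at 1.33 Å at the transition state. The forecast of 1.30 Å for H3-N6 is 0.03 Å shorter than the calculated value and counts as a hit.

For the bonds in the chain, by bond order is meant the Wiberg bond order in the IAO basis, by charge the IAO charge, at B3LYP-D3(BJ)/def2-SVP. The chain shows a C3-C7 bond order of 1.33 at the transition state, a C1-C9 bond order of 1.36 and a C7-C1 bond order of 1.39. The carbon-nitrogen link has a C9-N6 bond order of 1.47.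

The atoms at the heart of the transfer carry charges as well. H3 has 0.15 e on H3 at the reactant end of the path and 0.21 e on H3 at the transition state. C3 has -0.39 e on C3 at the reactant end of the path and -0.46 e on C3 at the transition state. N6 has -0.28 e on N6 at the reactant end of the path and -0.25 e on N6 at the transition state.

The two bonds to hydrogen come with an H3-N6 bond order of 0.43 and an H3-C3 bond order of 0.45. H3-N6 has made 49% of its change in bond order, and H3-C3 has made 53% of its change in bond order. The two forming and breaking bonds have made 51% of their change in bond order on average. At the transition state, H3-C3 and H3-N6 are about equally far along. The pair has a synchronicity of 0.96 at the transition state. The blind forecast that the transition state would be central holds: this is a central transition state.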